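`FC(F)(F)[C:6](=[NH:1])[O:9][CH2:3]/[CH:4]=[CH:5]/C1CCCC1`

The ring in which the bonds change has six atoms: N1, C6, O9, C3, C4 and C5. In the reactant these six are an open chain. N1 is double-bonded to C6, C6 is bonded to O9, O9 to C3 and C3 to C4, and C4 is double-bonded to C5. The trifluoromethyl group stands on C6, the cyclopentyl ring on C5, and N1 carries one hydrogen on both sides of the arrow.

Drawn in full, the step is `FC(F)(F)[C:6](=[NH:1])[O:9][CH2:3]/[CH:4]=[CH:5]/C1CCCC1>>FC(F)(F)[C:6]([NH:1][C@H:5](C1CCCC1)[CH:4]=[CH2:3])=[O:9]`.

As drawn, from left to right, this step is a [3,3]-sigmatropic rearrangement of an allylic imidate to an amide (the Overman type).

Reading across the arrow, N1-C5 forms and O9-C3 breaks, which joins the two ends of the chain in a new way. C6-O9 rises to a double bond and N1-C6 drops to a single bond, so C6 now carries a carbonyl oxygen and an amide nitrogen. At the other end of the chain, C3-C4 rises to a double bond and C4-C5 drops to a single bond, so C3 becomes a methylene end. C5 is drawn as a stereocentre in the product, bonded to N1, C4, its hydrogen and the cyclopentyl ring.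

Bond orders are Wiberg bond orders in the IAO basis. Unless something else is named, an energy here is an electronic energy at B3LYP-D3(BJ)/def2-SVP in the gas phase and a barrier is counted from the minimum at the reactant end of the path.

Near the start of the stretch where the bonds change, what are the distances N1-C5 and O9-C3, and what is the energy there? The point at 2% of the stretch of the path in which the bonds change has an electronic energy at B3LYP-D3(BJ)/def2-SVP in the gas phase of 16.6 kcal/mol above the minimum at the reactant end of the path, with 2.51 Å for N1-C5 (bond order 0.04), 1.51 Å for O9-C3 (0.82).

Where does the transition state lie? The transition state lies at 43% of the stretch of the path in which the bonds change.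

How high does that saddle point stand? The calculation gives a barrier that comes to 28.6 kcal/mol in electronic energy above the minimum at the reactant end of the path at B3LYP-D3(BJ)/def2-SVP in the gas phase. Beside it stands a barrier that comes to 33.1 kcal/mol in electronic energy above the minimum at the reactant end of the path at ωB97M-V/def2-TZVP//B3LYP-D3(BJ)/def2-SVP in the gas phase.

How far have the forming and the breaking bond come at the transition state? Early or late is judged here by the bond orders: on average the two forming and breaking bonds have come 44% of their way at the transition state (early under 40%, late over 60%), which makes it central; the place on the way, in per cent of the stretch, is a second measure. Along the path the bonds change in one stage.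

What do N1-C5 and O9-C3 measure on the far side of the transition state? The point at 75% of the stretch of the path in which the bonds change has an electronic energy at B3LYP-D3(BJ)/def2-SVP in the gas phase of 18.1 kcal/mol above the minimum at the reactant end of the path, with 1.85 Å for N1-C5 (bond order 0.69), 2.27 Å for O9-C3 (0.09). From the point at 75% of that stretch the energy has 35.9 kcal/mol yet to fall to the minimum at the product end of the path. Over the whole step the calculation finds a reaction energy that comes to -17.8 kcal/mol in electronic energy between the minima at the two ends of the path at B3LYP-D3(BJ)/def2-SVP in the gas phase.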